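`CCC/[N:2]=[C:7](\C)[CH:9]=[C:3](C)[CH3:8]>>CCC[NH:2]/[C:7](C)=[CH:9]\[C:3](C)=[CH2:8]`

`C[C:3]([CH3:8])=[CH:9]/[C:7](C)=[N:2]/c1cc(F)cc(F)c1>>C[C:3](=[CH2:8])/[CH:9]=[C:7](/C)[NH:2]c1cc(F)cc(F)c1`

Each of the two reactions drawn here, read from left to right, is a [1,5] sigmatropic shift of hydrogen from a methyl group, cis to the imine carbon and facing the lone pair of nitrogen, to the nitrogen of a 1-azadiene, giving a dienamine.

Same in the propyl member and the 3,5-difluorophenyl member: the chain N2, C7, C9, C3, C8, with H8 on C8. In each reactant N2 is the imine nitrogen, double-bonded to C7. C7 carries a methyl group and is joined to C9, which bears one hydrogen. C9 is double-bonded to C3, and C3 carries two methyl groups. One of these is C8, the carbon holding H8; the other has no label.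

Bond changes, the same for both: H8-C8 breaks and H8-N2 forms, in the same step. C7-N2 drops to a single bond, C9-C7 rises to a double bond, C3-C9 drops to a single bond and C8-C3 rises to a double bond.

The one thing changed is the group on N2. The propyl member has a straight three-carbon chain there, bound through its end carbon. The 3,5-difluorophenyl member has a benzene ring there, bound through one ring carbon, with a fluorine on each of the two ring carbons meta to that one. Either way the group sits directly on N2, an atom that gains a bond in the step.

Products: in each, N2 is an amine nitrogen carrying the former H8, C7 and the changed group. C8 is a methylene end on C3, and C3 keeps its other methyl group.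

The kind of energy and the level stay the same throughout: electronic energy, at B3LYP-D3(BJ)/def2-SVP; a barrier means, for both members, the height above the reactant at its lowest located minimum; the geometries come from the gas phase for both media; no lower barrier is named where the two lie within 1.0 kcal/mol.

The barriers in the gas phase are 23.6 kcal/mol for the propyl member and 24.9 kcal/mol for the 3,5-difluorophenyl member; the propyl member's is the lower by 1.3 kcal/mol.

In a conductor-like polarizable continuum model of acetonitrile the calculation gives 23.7 kcal/mol for the propyl member and 25.2 kcal/mol for the 3,5-difluorophenyl member, a gap of 1.5 kcal/mol with the propyl member as the lower.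

The propyl member's barrier moves by +0.1 kcal/mol from the gas phase to the conductor-like model of acetonitrile, the 3,5-difluorophenyl member's by +0.3 kcal/mol; the 3,5-difluorophenyl member's barrier less the propyl member's makes a gap of +1.3 kcal/mol before the change and of +1.5 kcal/mol after, a move of 0.2 kcal/mol.

For the 188 pairs counted in this class, which 146 reactions make up, 0.5 kcal/mol is the median size of a barrier's move and 0.4 kcal/mol that of a gap's; eight of ten gaps move by 0.9 kcal/mol or less; where the gap is called in the gas phase, in 106 pairs, the order holds in the conductor-like model of acetonitrile in 99, turns in none and is too close to call in 7; this pair is among those counted.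

If a further pair of this class is in question, what the gap is in the gas phase serves as the estimate in the conductor-like model of acetonitrile, and eight of ten stay within 0.9 kcal/mol of that; a barrier by itself moves by 0.5 kcal/mol in the median, more than a gap (0.4 kcal/mol) but less than twice as far; these numbers are on the change of medium alone, not on how true the continuum model is.

This pair's gap moves by 0.2 kcal/mol, within the allowance of 0.9 kcal/mol; the order of the two holds, with the propyl member the lower in the gas phase as in the conductor-like model of acetonitrile.

How often such an estimate holds was counted on some computed cases of the class; for further cases it may hold less often.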